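The cyclobutyl member: `C/C(C1CCC1)=[C:6]1\[CH2:5][C:2](=O)[O:9]1>>CC(C1CCC1)=[C:6]=[CH2:5].O=[C:2]=[O:9]`

The 2-pyridyl member: `C/C(c1ccccn1)=[C:6]1\[CH2:5][C:2](=O)[O:9]1>>CC(c1ccccn1)=[C:6]=[CH2:5].O=[C:2]=[O:9]`

As drawn, from left to right, either reaction is a loss of carbon dioxide from a 4-alkylidene beta-lactone to an allene.

The cyclobutyl member and the 2-pyridyl member differ in one group, and the rest of the drawings is the same. In the cyclobutyl member that group is a saturated four-carbon ring, joined through one of its ring carbons; in the 2-pyridyl member it is a six-membered pyridine ring, joined through the carbon beside the ring nitrogen. Each reactant holds a four-membered ring of C2, C5, C6 and O9. C2 carries the carbonyl oxygen, C5 is a methylene, and C6 carries an exocyclic double bond to an unlabelled carbon that also bears a methyl group. The changed group stands on that unlabelled carbon, which is next to the reacting atom C6 and itself neither gains nor loses a bond. Two bonds break, C5-C2 and O9-C6, and none forms. C5-C6 rises to a double bond, and C2-O9 rises to a double bond. The ring opens into two molecules. One is carbon dioxide, built from C2, O9 and the carbonyl oxygen. The other is an allene with C6 at its centre, C5 as its methylene end, and the carbon bearing the methyl and the changed group at the other end.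

Gaps of 1.0 kcal/mol or less are left uncalled; both kinds of energy are computed on one set of geometries, optimised at B3LYP-D3(BJ)/def2-SVP, with the harmonic frequencies from there; either member's barrier starts from the reactant at its lowest located minimum; all barriers here come from one level, B3LYP-D3(BJ)/def2-SVP, in the gas phase; for the free energies every molecule counts as an ideal gas at 1 atm and 298.15 K.

In electronic energy, the cyclobutyl member has a barrier of 45.0 kcal/mol and the 2-pyridyl member one of 47.8 kcal/mol; the cyclobutyl member's is the lower by 2.8 kcal/mol.

In free energy one finds a barrier of 41.8 kcal/mol for the cyclobutyl member and of 43.8 kcal/mol for the 2-pyridyl member; the gap is 2.0 kcal/mol, and the lower barrier is the cyclobutyl member's.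

Between electronic energy and free energy the two barriers move by -3.2 kcal/mol (the cyclobutyl member) and -4.0 kcal/mol (the 2-pyridyl member): the gap (the 2-pyridyl member's barrier less the cyclobutyl member's) goes from +2.8 kcal/mol to +2.0 kcal/mol and so moves by 0.8 kcal/mol.

Over 59 counted pairs, made of 50 reactions of this class, a single barrier moves by a median of 4.0 kcal/mol, the gap of a pair by a median of 0.6 kcal/mol, signs left aside; eight of ten gaps stay within 0.8 kcal/mol; of the 42 pairs whose gap is called in electronic energy, the order in free energy is the same in 38, the reverse in none and too close to call in 4; this pair is among those counted.

When a further pair of the class is taken up, take the gap in electronic energy as the estimate of the gap in free energy, usually to within 0.8 kcal/mol; the barriers themselves move at least twice as far: 4.0 kcal/mol in the median against 0.6 kcal/mol; none of these numbers says how accurate the harmonic treatment is.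

Worked on this pair: a move of 0.8 kcal/mol, within the allowance of 0.8 kcal/mol; the cyclobutyl member has the lower barrier in electronic energy and in free energy alike: the order holds.

How often such an estimate holds was counted on some computed cases of the class; for further cases it may hold less often.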